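`C[C:1]([CH3:6])=[CH:5][CH-:10][N+:4]#[C:2]c1cc(F)cc(F)c1>>C[C:1](=[CH2:6])/[CH:5]=[CH:10]\[N:4]=[CH:2]\c1cc(F)cc(F)c1`

`C[C:1]([CH3:6])=[CH:5][CH-:10][N+:4]#[C:2]C#N>>C[C:1](=[CH2:6])/[CH:5]=[CH:10]\[N:4]=[CH:2]\C#N`

The pair shown is made of two reactions of a single class: each time, from left to right as drawn, a [1,6] shift of hydrogen from a methyl group, cis to the dipole on the far carbon of the vinyl group, to the nitrile carbon of a C-vinyl nitrile ylide, giving a 2-azatriene.

The single change between the two structures is the group on C2: a 3,5-difluorophenyl ring in the 3,5-difluorophenyl member, a cyano group in the cyano member. Each left-hand side is a neutral molecule with two formal charges: positive on N4, which is triple-bonded to C2, and negative on C10, which carries one hydrogen and is bonded to N4 and C5. C5 is double-bonded to C1, and C1 carries two methyl groups, one of them being C6 with its hydrogen H6. Each right-hand side is an open chain with no formal charges, its atoms running C6, C1, C5, C10, N4, C2. The bond changes are the same in both reactions. H6-C2 is a new bond, and H6-C6 is lost. C6-C1 rises to a double bond, C5-C10 rises to a double bond, and C1-C5 drops to a single bond. On the right-hand side N4 is double-bonded to C2, and C6 is a methylene end. The changed group stands directly on C2 on both sides, on an atom of the new bond H6-C2. On the left-hand side C2 bears that group and N4; on the right-hand side it bears that group, N4 and H6. From C6, C1, C5 and C10 the group stands further off, with N4 and C2 between.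

Reactants and products keep the structures optimised at B3LYP-D3(BJ)/def2-SVP, at whichever level their energy is computed; two reaction energies within 1.0 kcal/mol of each other are too close to call; otherwise the more negative one is named as the lower; one definition serves both members: right-hand side less left-hand side, taken between the reactant and the product, each at its lowest located minimum; only the level changes; the reaction energies stay electronic and in the gas phase. The 3,5-difluorophenyl member's reaction energy at B3LYP-D3(BJ)/def2-SVP amounts to -25.3 kcal/mol, the cyano member's to -21.4 kcal/mol; the two differ by 3.9 kcal/mol, with the 3,5-difluorophenyl member the lower. At ωB97M-V/def2-TZVP, -27.9 kcal/mol is computed as the reaction energy of the 3,5-difluorophenyl member, -24.8 kcal/mol as that of the cyano member; the difference comes to 3.1 kcal/mol, and the lower value belongs to the 3,5-difluorophenyl member. The difference, the cyano member's reaction energy less the 3,5-difluorophenyl member's, is what a formal exchange would cost or give: the cyano member's reaction forwards together with the 3,5-difluorophenyl member's backwards. On going from B3LYP-D3(BJ)/def2-SVP to ωB97M-V/def2-TZVP the reaction energy of the 3,5-difluorophenyl member shifts by -2.6 kcal/mol, the one of the cyano member by -3.4 kcal/mol; the difference reads +3.9 kcal/mol at B3LYP-D3(BJ)/def2-SVP and +3.1 kcal/mol at ωB97M-V/def2-TZVP and so changes by 0.8 kcal/mol. For this class the count runs over 123 pairs, which draw on 113 reactions: signs aside, the median is 3.7 kcal/mol for a reaction energy's shift and 0.7 kcal/mol for a difference's change, and 1.2 kcal/mol bounds the change in eight pairs out of ten; of 88 pairs with a lower member at B3LYP-D3(BJ)/def2-SVP, that member is still the lower at ωB97M-V/def2-TZVP in 69, the other one in none, and the call is too close in 19; this pair was itself counted for the class. Looking ahead to the next pair of this class, estimate the difference at ωB97M-V/def2-TZVP by the one at B3LYP-D3(BJ)/def2-SVP; eight times out of ten the two lie within 1.2 kcal/mol; of the 88 ranked pairs the ranking survives in 69; single reaction energies are shifted at least twice as much, 3.7 kcal/mol against 0.7 kcal/mol in the median; whether either level is right in itself, these counts do not say. Held against that rule, this pair's difference changes by 0.8 kcal/mol, within the rule's 1.2 kcal/mol; and the 3,5-difluorophenyl member keeps the lower reaction energy from B3LYP-D3(BJ)/def2-SVP to ωB97M-V/def2-TZVP.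

How often such an estimate holds was counted on some computed cases of the class; for further cases it may hold less often.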